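What should I quote as the barrier of this step, when one saddle point seems to carry several numbers?

Begin with the drawing: `C[Se@@:3](=[O:9])[C:4](C)(C)[CH2:7]C(F)F>>C[Se:3][OH:9].C[C:4](C)=[CH:7]C(F)F`. Se3 carries a methyl group and O9. C4 carries two methyl groups beside Se3 and C7. Its neighbour C7 carries H7 and a difluoromethyl group.

As drawn, from left to right, this step is a selenoxide syn elimination.

The drawing tells us what must change: H7-O9 forms, while H7-C7 and C4-Se3 break, C7-C4 rises to a double bond, and Se3-O9 drops to a single bond.

What would one expect from these groups? The forecaster reasoned that the bond from selenium to the fully substituted C4 would be long and weak. It thought that the difluoromethyl group on C7 would pull electron density away and make H7 easier to pass to O9. The forecaster judged that the methyl group on selenium would give no extra help and would keep the barrier from being very low. For the overall change, the forecaster reasoned that trading C4-Se3 and H7-C7 for H7-O9 and a double bond between C4 and C7 would release energy.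

Now for the height, and the convention comes first: unless the sentence names something else, read every energy as electronic energy at ωB97M-V/def2-TZVP on geometries from B3LYP-D3(BJ)/def2-SVP in the gas phase and every barrier as measured from the reactant at its lowest located minimum.

On that footing the calculation gives a barrier of 21.7 kcal/mol above the reactant at its lowest located minimum, in electronic energy at ωB97M-V/def2-TZVP//B3LYP-D3(BJ)/def2-SVP in the gas phase.

The blind forecast of 19.0 kcal/mol for the barrier in electronic energy above the reactant at its lowest located minimum at ωB97M-V/def2-TZVP//B3LYP-D3(BJ)/def2-SVP in the gas phase proved 2.7 kcal/mol too low.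

From here we walk through the kinds of energy. With the zero-point term included, the saddle point stands at a barrier of 18.4 kcal/mol above the reactant at its lowest located minimum, in electronic energy with zero-point energy at ωB97M-V/def2-TZVP//B3LYP-D3(BJ)/def2-SVP in the gas phase.

The enthalpy of activation is the difference in heat content between the saddle point and the reactant, which includes the zero-point term and the thermal energy of motion at constant pressure.

Enthalpy then yields a barrier of 18.2 kcal/mol above the reactant at its lowest located minimum, in enthalpy at ωB97M-V/def2-TZVP//B3LYP-D3(BJ)/def2-SVP in the gas phase.

On the geometry level alone, at B3LYP-D3(BJ)/def2-SVP in the gas phase, enthalpy in place of electronic energy lowers the barrier, counted from the reactant at its lowest located minimum, by 3.5 kcal/mol.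

Free energy comes next, with a barrier of 18.7 kcal/mol above the reactant at its lowest located minimum, in free energy (harmonic, 1 atm) at ωB97M-V/def2-TZVP//B3LYP-D3(BJ)/def2-SVP in the gas phase.

A different treatment of the low modes leaves us with a barrier of 18.5 kcal/mol above the reactant at its lowest located minimum, in free energy (low modes after Grimme, 1 atm) at ωB97M-V/def2-TZVP//B3LYP-D3(BJ)/def2-SVP in the gas phase.

Switching the standard state, the harmonic treatment has a barrier of 18.7 kcal/mol above the reactant at its lowest located minimum, in free energy (harmonic, 1 M) at ωB97M-V/def2-TZVP//B3LYP-D3(BJ)/def2-SVP in the gas phase.

The low-mode treatment there has a barrier of 18.5 kcal/mol above the reactant at its lowest located minimum, in free energy (low modes after Grimme, 1 M) at ωB97M-V/def2-TZVP//B3LYP-D3(BJ)/def2-SVP in the gas phase.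

Where does the count start? The path has a starting point of its own, and from there the calculation has a barrier of 20.0 kcal/mol above the minimum at the reactant end of the path, in electronic energy at ωB97M-V/def2-TZVP//B3LYP-D3(BJ)/def2-SVP in the gas phase.

Where does the step lead? The geometry level has a reaction energy of -7.0 kcal/mol between the minima at the two ends of the path, in electronic energy at B3LYP-D3(BJ)/def2-SVP in the gas phase.

The calculation also has a reaction energy of -5.6 kcal/mol between the minima at the two ends of the path, in electronic energy at ωB97M-V/def2-TZVP//B3LYP-D3(BJ)/def2-SVP in the gas phase.

Full separation brings a reaction energy of 2.6 kcal/mol between the separate, relaxed molecules of the two sides, in electronic energy at ωB97M-V/def2-TZVP//B3LYP-D3(BJ)/def2-SVP in the gas phase.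

The blind forecast of -14.0 kcal/mol for the reaction energy in electronic energy between the separate, relaxed molecules of the two sides at ωB97M-V/def2-TZVP//B3LYP-D3(BJ)/def2-SVP in the gas phase proved 16.6 kcal/mol too low.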